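Start with the drawing. `[H]/[N:7]=[C:8](N)/[C:2](C)=[N:9]\O` has a methyl group on C2 and a hydroxyl group on N9, the nitrogen double-bonded to C2. Next door, C8 carries an amino group and is double-bonded to N7, and N7 carries one hydrogen. The chain N9, C2, C8, N7 thus holds two double bonds joined through C2-C8. The other molecule is ammonia, `[NH3:6]`, with N6 as its nitrogen and H6 as the hydrogen that reacts.

Now read across to the product, `C[C:2](=[C:8](N)[NH2:7])[N:9]([NH2:6])O`. N9-N6 forms, N6-H6 breaks and N7-H6 forms. Then N9-C2 drops to a single bond, C8-N7 drops to a single bond and C2-C8 rises to a double bond. All of this belongs to the same step, and at the saddle point the reacting atoms form a ring of six atoms: N7, C8, C2, N9, N6 and H6.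

The saddle point and the minima on both sides were optimised at B3LYP-D3(BJ)/def2-SVP, and every other level here is a single point on those geometries. What is open: how high does this saddle point stand, and what happens to that height at B3LYP/def2-SVP and at ωB97M-V/def2-TZVP? For what follows, the level is B3LYP-D3(BJ)/def2-SVP in the gas phase and the energies are given in electronic energy, unless something else is named; a barrier is counted from the separated molecules.

Same basis set in both names first: in electronic energy in the gas phase, the change from B3LYP-D3(BJ)/def2-SVP to B3LYP/def2-SVP//B3LYP-D3(BJ)/def2-SVP raises the barrier, counted from the separated molecules, by 4.0 kcal/mol. Then the level that differs in functional and basis set alike: in electronic energy in the gas phase, the change from B3LYP-D3(BJ)/def2-SVP to ωB97M-V/def2-TZVP//B3LYP-D3(BJ)/def2-SVP raises the barrier, counted from the separated molecules, by 11.4 kcal/mol.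

For the heights themselves, the barrier in electronic energy above the separated molecules in the gas phase, always with the saddle point and the minima on both sides as optimised at B3LYP-D3(BJ)/def2-SVP, comes to 49.1 kcal/mol at B3LYP-D3(BJ)/def2-SVP, 53.1 kcal/mol at B3LYP/def2-SVP and 60.5 kcal/mol at ωB97M-V/def2-TZVP.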